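For the step `CC(C)[n:2]1[n:7][c:4](C)[o:9][c:8]1=O>>CC(C)[N-:2][N+:7]#[C:4]C.O=[C:8]=[O:9]`, which bonds change between the labelled atoms, what does the calculation give for its barrier, and where does the step stand among its class? The step drawn here, read from left to right, is a loss of carbon dioxide from a 1,3,4-oxadiazol-2(3H)-one to a nitrile imine.

Two bonds have to be broken, C4-O9 and N2-C8. No bond has to be made between a new pair of atoms: the bonding to be made lies within pairs already joined, at C4-N7 and C8-O9.

The reactant is a neutral five-membered ring, read round as N2, N7, C4, O9, C8 and back to N2. N2 carries the isopropyl group, C4 carries the methyl group, and C8 carries a carbonyl oxygen outside the ring, an atom without a label. N7 and O9 carry no group. Written with localised bonds, the ring has a double bond at C4-N7 and a single bond at C8-O9.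

The two bonds that break share no atom, so the ring comes apart into two fragments: C8 and O9 with the carbonyl oxygen, and the chain of N2, N7 and C4.

The first fragment is carbon dioxide, in which C8 bears two double bonds, one of them to O9. The second is an open chain with a triple bond at C4-N7. Its C4 keeps the methyl group, its N7 bears a positive formal charge, and its N2 bears a negative formal charge beside the isopropyl group. The link between N2 and N7 is drawn as a single bond on both sides.

The geometries come from B3LYP-D3(BJ)/def2-SVP; the barriers, electronic energies in the gas phase, count from the reactant at its lowest located minimum. From B3LYP-D3(BJ)/def2-SVP to B3LYP-D3(BJ)/def2-TZVP this step's barrier goes from 54.9 kcal/mol to 52.1 kcal/mol: by -2.8 kcal/mol. In its class, 82 steps computed alike, the same change comes to -2.7 kcal/mol in the median and to between -3.3 kcal/mol and -2.5 kcal/mol in eight of ten: this step lies inside that span. A next step of this class computed alike: its barrier at B3LYP-D3(BJ)/def2-SVP plus the class's median, give or take 0.6 kcal/mol, is what to expect at B3LYP-D3(BJ)/def2-TZVP: it held in eight of ten or more of these steps. For this step too the sum came within the allowance: 52.2 kcal/mol, 0.1 kcal/mol from its barrier at B3LYP-D3(BJ)/def2-TZVP; taken as it is, the barrier at B3LYP-D3(BJ)/def2-SVP misses that at B3LYP-D3(BJ)/def2-TZVP by 2.8 kcal/mol; this step is one of the 82 steps counted.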